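Start with what you can read off the drawing, `[F:9][C:3][F:2].CO[C:8]#[C:5]c1ccccc1>>CO[C:8]1=[C:5](c2ccccc2)[C@@:3]1([F:9])[F:2]`. On the left, C3 carries two fluorines, F9 and F2, and no other group. In the second molecule C8 and C5 are joined by a triple bond. C8 bears a methoxy group through its oxygen, and C5 bears a phenyl ring. As drawn, from left to right, this step is an addition of a singlet carbene to an alkyne (a cyclopropene forms). You can count what has to happen on the right-hand side: two bonds form, C3-C8 and C3-C5, and C8 and C5 stay joined, now by a double bond as drawn.

So what would you expect from these groups with only the drawing in hand? The forecaster reasoned that the oxygen lone pair conjugates into the triple bond and puts electron density on C5. An electrophilic carbene should therefore lean toward C5, and C3-C5 should change before C3-C8. The forecaster judged that an electron-rich alkyne meeting a stabilized but still electrophilic carbene should face a low barrier. The transition state should lie early in so strongly downhill a step, with long forming bonds. The forecaster reasoned that the second bond would already be partly engaged past the transition state, so the ring should close in one continuous stage.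

Now to the calculation. What follows is electronic energy at B3LYP-D3(BJ)/def2-SVP in the gas phase wherever nothing else is named, with each barrier counted from the complex of the two partners. By bond order is meant the Wiberg bond order in the IAO basis.

Where does the transition state lie? The transition state lies at 25% of the stretch of the path in which the bonds change. Take C3-C8 and C3-C5: at 25% of the stretch of the path in which the bonds change the electronic energy at B3LYP-D3(BJ)/def2-SVP in the gas phase is 2.9 kcal/mol above the complex of the two partners, with C3-C8 at 2.14 Å (bond order 0.28), C3-C5 at 2.55 Å (0.20).

How high is that saddle point? The calculation gives a 6.3 kcal/mol barrier in electronic energy above the complex of the two partners at ωB97M-V/def2-TZVP//B3LYP-D3(BJ)/def2-SVP in the gas phase. Beside it stands a 2.9 kcal/mol barrier in electronic energy above the complex of the two partners at B3LYP-D3(BJ)/def2-SVP in the gas phase. The blind forecast of 6.0 kcal/mol for the barrier in electronic energy above the complex of the two partners at B3LYP-D3(BJ)/def2-SVP in the gas phase came out 3.1 kcal/mol too high.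

And how far along the reaction does it stand? The blind forecast that the transition state would be early holds: judged by how far the bond changes have come at the transition state, 21% on average (under 40% early, over 60% late), the transition state is early; the per cent of the stretch says where it lies on the way, which is another measure.

Do the two bonds change together or one after the other? The blind forecast that C3-C5 would change before C3-C8 along the path does not hold: along the path C3-C8 changes before C3-C5. Bond by bond, C3-C8 is half changed at 38% of the stretch of the path in which the bonds change, and C3-C5 is half changed at 62% of that stretch.

And the shape of the path? The blind forecast that the path would run in one stage does not hold: the path runs in two stages through a single transition state, with no minimum between them.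

Now return to C3-C8 and C3-C5: at 98% of the stretch of the path in which the bonds change the electronic energy at B3LYP-D3(BJ)/def2-SVP in the gas phase is 37.0 kcal/mol below the complex of the two partners, with C3-C8 at 1.42 Å (bond order 1.02), C3-C5 at 1.54 Å (0.88). At 98% of that stretch the path is not yet at its end: the energy there lies 20.7 kcal/mol above the minimum at the product end of the path. The step shows a -57.7 kcal/mol reaction energy in electronic energy between the minima at the two ends of the path at B3LYP-D3(BJ)/def2-SVP in the gas phase.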